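How do these two ketenes close a ring, and which of the new bonds comes first?

Begin with what is drawn. In `C[CH:4]=[C:3]=O` a methyl group sits on C4, and C4 is double-bonded to C3, which carries an oxygen. In `O=[C:1]=[CH:6]F` a fluorine sits on C6, and C6 is double-bonded to C1, which carries the other oxygen. Both molecules have the same skeleton: a terminal carbon, a central carbon, then oxygen. C4 and C6 are the terminal carbons, and C3 and C1 are the central ones. The two bonds that form are C4-C1 and C3-C6, and each joins a terminal carbon of one molecule to the central carbon of the other. Meanwhile C4-C3 and C6-C1 each drop to a single bond. The drawn product is a four-membered ring with two carbonyl groups across from each other.

The step drawn here, read from left to right, is a [2+2] cycloaddition of two ketenes to a cyclobutane-1,3-dione.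

What would one expect from the structures alone? Here is how a forecaster reasoned with no numbers in hand. The forecaster reasoned that the methyl group would push electron density toward C4 and make it the more nucleophilic end. The forecaster argued that the fluorine on C6 would withdraw strongly and leave C1 the most electron-poor carbonyl carbon. From this the forecaster expected C4-C1 to change ahead of C3-C6. C6 would then swing onto C3 to complete the ring. The forecaster concluded that the path would run in two stages through its one transition state. The forecaster judged that the transition state would lie central, with the leading bond formed in good part and the trailing one still long. The forecaster also reasoned that the methyl and fluoro groups on opposite partners should lower the barrier relative to the unsubstituted case.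

Now we can walk along the path. We need one convention for the energies: barriers are counted from the complex of the two partners; unless something else is named they are given in electronic energy, in the gas phase, at B3LYP-D3(BJ)/def2-SVP. The bonds need a convention as well: charges are IAO charges and bond orders are Wiberg bond orders in the IAO basis.

Two things are worth watching as we go: the distance between the atoms of each new bond, and the bond order it carries. Start with C4-C1 and C3-C6 close to the top of the climb. 25% into the stretch of the path in which the bonds change, the electronic energy at B3LYP-D3(BJ)/def2-SVP in the gas phase stands at 9.4 kcal/mol above the complex of the two partners; C4-C1 is 1.87 Å long (bond order 0.49), C3-C6 is 2.78 Å long (0.07).

Where does the transition state itself lie? The transition state comes at 27% of the stretch of the path in which the bonds change. The calculation gives the transition state a barrier of 9.5 kcal/mol in electronic energy above the complex of the two partners at B3LYP-D3(BJ)/def2-SVP in the gas phase. Beside it stands a barrier of 11.3 kcal/mol in electronic energy above the complex of the two partners at ωB97M-V/def2-TZVP//B3LYP-D3(BJ)/def2-SVP in the gas phase.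

Now go back through the reasoning above, one point at a time. The blind forecast of 23.0 kcal/mol for the barrier in electronic energy above the complex of the two partners at B3LYP-D3(BJ)/def2-SVP in the gas phase was 13.5 kcal/mol too high. The place of the saddle point comes next: the blind forecast that the transition state would be central does not hold: judged by how far the bond changes have come, the transition state is early.

What about the timing of the two new bonds? Each one can be timed on its own along the path. C4-C1 reaches half of its change at 24% of the stretch of the path in which the bonds change. C3-C6 reaches half of its change at 59% of that stretch. On the sequence of the pair, the blind forecast that C4-C1 would change before C3-C6 along the path holds: along the path C3-C6 lags behind C4-C1. The forecast that the path would run in two stages does not hold: the path has a single stage.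

One more look at the molecule remains. Walk on past the saddle point and take the same two distances again, along with their bond orders and the energy. 75% into the stretch of the path in which the bonds change, the electronic energy at B3LYP-D3(BJ)/def2-SVP in the gas phase stands at 6.1 kcal/mol below the complex of the two partners; C4-C1 is 1.55 Å long (bond order 0.89), C3-C6 is 1.97 Å long (0.61).

The point at 75% of that stretch is not the path's end: its energy stands 24.8 kcal/mol above the minimum at the product end of the path. The step has a -30.9 kcal/mol reaction energy in electronic energy between the minima at the two ends of the path at B3LYP-D3(BJ)/def2-SVP in the gas phase.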